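Student: If formic acid and this enamine close a small ring in one step, how does that step run, and how high is it?

Start with what is drawn. One partner is `O[CH:7]=[O:1]`: C7 carries a hydrogen and a hydroxyl group and is doubly bonded to O1. The other is `C/[CH:6]=[C:3](/C)N`: C3 bears the amino group and a methyl group, and its doubly bonded neighbour C6 bears a methyl group and a hydrogen. The product `C[C@H:6]1[O:1][C@@H:7](O)[C@@:3]1(C)N` is a ring of four atoms, three carbons and one oxygen. To get there, C3-C7 forms and C6-O1 forms. In the drawing, C3-C6 drops to a single bond, and C7-O1 drops to a single bond. The reacting atoms form a ring of four atoms at the transition state.

What would someone say who sees only these drawings? The forecaster reasoned that the amino group pushes density toward C6, so that C6 would be the natural attacking carbon. It reasoned that the required pairing joins the wrong ends, so that a polar shortcut should give no help. The forecaster expected a costly climb, since both double bonds would be given up for a small ring with no support from the substituents. The forecaster thought that the carbon-carbon contact would develop at greater separation, with the developing negative charge resting on O1. It therefore expected the carbon-oxygen closure to come as a second phase beyond the top. The forecaster judged that the top should lie past the midpoint, since much bonding and pyramidalisation would be needed there.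

Now walk the path. Two conventions come with it: the charges are IAO charges and the bond orders are of Wiberg's kind, in the IAO basis; and the level is B3LYP-D3(BJ)/def2-SVP in the gas phase and the energies are given in electronic energy, unless something else is named; a barrier is counted from the complex of the two partners.

Look at the two open sides of the four-atom ring near the reactant end: at 1% of the stretch of the path in which the bonds change the electronic energy at B3LYP-D3(BJ)/def2-SVP in the gas phase is 43.4 kcal/mol above the complex of the two partners, with C3-C7 at 2.27 Å (bond order 0.07), C6-O1 at 2.39 Å (0.03).

Where is the top? In the calculation the transition state lies at 45% of the stretch of the path in which the bonds change, and at the transition state, C6-O1 is less advanced than C3-C7. The climb comes out as a barrier of 76.9 kcal/mol in electronic energy above the complex of the two partners at B3LYP-D3(BJ)/def2-SVP in the gas phase. A second level, applied to the same geometries, gives a barrier of 72.4 kcal/mol in electronic energy above the complex of the two partners at ωB97M-V/def2-TZVP//B3LYP-D3(BJ)/def2-SVP in the gas phase. On the height, the blind forecast of 38.0 kcal/mol for the barrier in electronic energy above the complex of the two partners at B3LYP-D3(BJ)/def2-SVP in the gas phase was 38.9 kcal/mol too low. As to where the top sits: the blind forecast that the transition state would be late does not hold: judged by how far the bond changes have come, the transition state is central.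

Next, look at the same two contacts on the product side of the top: at 76% of the stretch of the path in which the bonds change the electronic energy at B3LYP-D3(BJ)/def2-SVP in the gas phase is 57.1 kcal/mol above the complex of the two partners, with C3-C7 at 1.62 Å (bond order 0.86), C6-O1 at 1.87 Å (0.73).

Do the two contacts change one by one? For each there is a midpoint of its own change: C3-C7 is half changed at 42% of the stretch of the path in which the bonds change, and C6-O1 is half changed at 53% of that stretch. The blind forecast that C3-C7 would change before C6-O1 along the path has the numbers leaning in its favour: they put C3-C7 ahead, though not by enough on every measure for a firm call. Regarding the number of phases, the forecast that the path would run in two stages does not hold: along the path the bonds change in one stage.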